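`O=[N+]([O-])/[CH:2]=[CH:4]/[CH:3]=[CH2:6].CN(C)C(=O)C[CH:8]=[O:9]`

Look first at what stays the same in both reactions. You have the same partner in each, `[CH2:6]=[CH:3]/[CH:4]=[CH:2]/[N+](=O)[O-]`, a chain of four carbons with the nitro group on C2 and with double bonds at C2-C4 and C3-C6. You also have an aldehyde in each, with C8 double-bonded to O9 and a methylene carbon attached to C8. The reaction, drawn here for the dimethylcarbamoyl member, is `O=[N+]([O-])/[CH:2]=[CH:4]/[CH:3]=[CH2:6].CN(C)C(=O)C[CH:8]=[O:9]>>CN(C)C(=O)C[C@@H:8]1[C@H:2]([N+](=O)[O-])[CH:4]=[CH:3][CH2:6][O:9]1`. Two bonds form, C2-C8 and C6-O9, and C8, C2, C4, C3, C6 and O9 close a six-membered ring. C4-C3 rises to a double bond, while C2-C4, C3-C6 and C8-O9 each drop to a single bond.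

What is changed? One group on that methylene carbon: you compare `CN(C)C(=O)C[CH:8]=[O:9]` with `[O:9]=[CH:8]Cc1cccc(F)c1`, dimethylcarbamoyl against 3-fluorophenyl. Where does it sit? On none of the reacting atoms, but one atom away from C8, which takes on a new bond. What does the swap do to the barrier? And what happens at C2-C8, the new bond at C8, and at C6-O9, the new bond at the other end?

Start with the energies. What follows is electronic energy at ωB97M-V/def2-TZVP on geometries from B3LYP-D3(BJ)/def2-SVP in the gas phase, with each barrier counted from the separated molecules, wherever nothing else is named. For the swap itself, going from the dimethylcarbamoyl member to the 3-fluorophenyl member lowers the barrier in electronic energy above the separated molecules at ωB97M-V/def2-TZVP//B3LYP-D3(BJ)/def2-SVP in the gas phase by 1.4 kcal/mol, from 22.1 kcal/mol to 20.7 kcal/mol.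

Now look at each transition state, where the reacting atoms form a ring of six atoms, endo in both members. The bond orders are of Wiberg's kind, in the IAO basis, at B3LYP-D3(BJ)/def2-SVP. Take C2-C8, then C6-O9. How long is each, how far has each come, and how evenly do they change? The two members are about the same in the C2-C8 distance, the C6-O9 distance, the mean share of their change in bond order that the two forming bonds have made and the synchronicity, all at the transition state.

Which new bond has come further in the dimethylcarbamoyl member? C6-O9 and C2-C8 are about equally far along at the transition state of the dimethylcarbamoyl member. And where on the path does the saddle point lie? The transition state is central in both members.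

Where does the step end? The dimethylcarbamoyl member ends in `CN(C)C(=O)C[C@H]1OCC=C[C@H]1[N+](=O)[O-]`, the 3-fluorophenyl member in `O=[N+]([O-])[C@H]1C=CCO[C@H]1Cc1cccc(F)c1`. For these two products, the reaction energy in electronic energy between the separate, relaxed molecules of the two sides at ωB97M-V/def2-TZVP//B3LYP-D3(BJ)/def2-SVP in the gas phase for the 3-fluorophenyl member, -27.5 kcal/mol, is higher than that for the dimethylcarbamoyl member, -30.5 kcal/mol.

Finally, turn back to the barriers, where the barrier in electronic energy above the separated molecules at B3LYP-D3(BJ)/def2-SVP in the gas phase for the 3-fluorophenyl member, 13.6 kcal/mol, is lower than that for the dimethylcarbamoyl member, 15.4 kcal/mol.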